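The bonds to be made and changed in order are read from the reaction `O=[C:6]=[CH:5]C(F)(F)F.COC(=O)OC[CH:9]=[O:8]>>COC(=O)OC[C@@H:9]1[C@@H:5](C(F)(F)F)[C:6](=O)[O:8]1`: C5-C9 forms and C6-O8 forms, while C5-C6 drops to a single bond and C9-O8 drops to a single bond. The ketene `O=[C:6]=[CH:5]C(F)(F)F` has a chain of three heavy atoms: a terminal oxygen, C6 and C5. C6 carries two double bonds, one to that oxygen and one to C5, and C5 carries a hydrogen and the trifluoromethyl group. In the aldehyde `COC(=O)OC[CH:9]=[O:8]`, C9 is double-bonded to O8 and also carries a hydrogen and a methylene group, whose carbon is joined to an oxygen of a methyl carbonate group. The product `COC(=O)OC[C@H:9]1[O:8][C:6](=O)[C@@H:5]1C(F)(F)F` is a four-membered lactone. The ring runs from C9 through C5 and C6 to O8 and back to C9. The pairing is thus fixed by the drawing: the carbon bearing the trifluoromethyl group binds the aldehyde carbon, and the aldehyde oxygen binds the ketene carbon that already bears an oxygen. C6 keeps its double bond to the terminal oxygen, which becomes the lactone carbonyl, and O8 becomes the ring oxygen. C5 keeps its hydrogen and the trifluoromethyl group, C9 keeps its hydrogen and the methylene group, so each of these ring carbons bears four different groups, and the product is drawn with a defined configuration at both. The trifluoromethyl group and the methyl carbonate group carry no bond that changes in this step.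

No structure was relaxed in a solvent: each number there rests on single points at the gas-phase geometries and is set against the gas phase; energies are electronic, at B3LYP-D3(BJ)/def2-SVP, the barrier counted from the complex of the two partners; 0.5 kcal/mol or less counts as about the same. For this step the calculation gives a barrier of 28.3 kcal/mol in the gas phase. For acetonitrile, the conductor-like model lowers the barrier by 3.1 kcal/mol; SMD lowers it by 3.7 kcal/mol. For toluene, the conductor-like model lowers the barrier by 1.6 kcal/mol; SMD lowers it by 1.8 kcal/mol. In the conductor-like model the barrier comes out 1.5 kcal/mol lower in acetonitrile than in toluene. The charges are IAO charges. The labelled atoms are C5 and C6 of the ketene and C9 and O8 of the aldehyde: at them C5-C9 forms, C6-O8 forms, C5-C6 drops to a single bond and C9-O8 drops to a single bond. Signs aside, the labelled atoms bear 0.11 e less charge at the transition state than at the reactant end of the path. Of every 100 steps computed alike whose labelled atoms bear over 0.10 e less charge, signs aside, at the transition state, acetonitrile in the conductor-like model lowers the barrier in 31, leaves it about the same in 37 and raises it in 32: this step is one of the 31 with the lower barrier; in SMD acetonitrile lowers this step's barrier.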